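`Cl[C:6]([CH:4]=[CH2:9])=[CH2:1].C/[CH:5]=[CH:7]/C#N>>C[C@@H:5]1[CH2:9][CH:4]=[C:6](Cl)[CH2:1][C@H:7]1C#N`

`Cl[C:6]([CH:4]=[CH2:9])=[CH2:1].C/[CH:5]=[CH:7]/[N+](=O)[O-]>>C[C@@H:5]1[CH2:9][CH:4]=[C:6](Cl)[CH2:1][C@H:7]1[N+](=O)[O-]`

The two reactions drawn here belong to one class: read from left to right, each is a Diels-Alder reaction.

Both reactions start from the same diene, a chain of four carbons in the order C1, C6, C4, C9, with one double bond between C1 and C6, a second between C4 and C9, and a chlorine atom on the inner carbon C6. Both also use an alkene with a double bond between C5 and C7, drawn trans, and C5 carries a methyl group. Two bonds form, C9-C5 and C1-C7, and none breaks. C9-C4, C6-C1 and C5-C7 each drop to a single bond, and C4-C6 rises to a double bond. The one group that is changed stands on C7: the cyano member has a cyano group there, joined through its carbon, and the nitro member has a nitro group, joined through its nitrogen. C7 is an atom that receives a new bond, so the changed group stands directly on a reacting carbon. Each product is a cyclohexene, a ring of six carbons with its double bond between C4 and C6. The chlorine atom stays on C6, C1 and C9 are methylene groups, C5 bears the methyl group, and C7 bears the cyano or nitro group.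

The kind of energy and the level stay the same throughout: electronic energy, at B3LYP-D3(BJ)/def2-SVP; either member's barrier starts from the separated molecules; a gap is called only where it is larger than 1.0 kcal/mol; the geometries come from the gas phase for both media. The cyano member comes to a barrier of 15.0 kcal/mol in the gas phase, the nitro member to one of 11.2 kcal/mol: the two lie 3.8 kcal/mol apart, and the nitro member has the lower barrier. The cyano member's barrier stands at 15.3 kcal/mol and the nitro member's at 11.7 kcal/mol in a conductor-like polarizable continuum model of toluene: the two lie 3.6 kcal/mol apart, and the nitro member has the lower barrier. From the gas phase to the conductor-like model of toluene the cyano member's barrier moves by +0.3 kcal/mol and the nitro member's by +0.5 kcal/mol; the gap, the nitro member's barrier less the cyano member's, goes from -3.8 kcal/mol to -3.6 kcal/mol: a move of 0.2 kcal/mol. Over 3,493 counted pairs, made of 3,736 reactions of this class, the median size of a barrier's move is 0.4 kcal/mol, that of a gap's move 0.2 kcal/mol; 0.5 kcal/mol or less holds for eight of ten gaps; among the 2,041 pairs with a called gap in the gas phase the order is the same in the conductor-like model of toluene for 1,891, the other way round for none and too close to call for 150; the count holds this pair too. Should a further pair of this class come up, the gap in the gas phase carries over to the conductor-like model of toluene as it is, within 0.5 kcal/mol in eight cases of ten; against a gap's 0.2 kcal/mol, a barrier's own median move is 0.4 kcal/mol: twice as much or more; what is counted is how the change of medium carries through a pair, not the error of the continuum model. Worked on this pair: a move of 0.2 kcal/mol, within the 0.5 kcal/mol that eight of ten keep; the nitro member has the lower barrier in the gas phase and in the conductor-like model of toluene alike: the order holds.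

How often such an estimate holds was counted on some computed cases of the class; for further cases it may hold less often.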